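Which bonds have to be made and broken in the step `C[S:7][O:9][CH2:3][C:6]#[C:1]CC#N>>C[S@@:7](=[O:9])[C:1](CC#N)=[C:6]=[CH2:3]`? C1-S7 has to be made and C3-O9 has to be broken. The step drawn here, read from left to right, is a [2,3]-sigmatropic rearrangement of a propargylic sulfenate to an allenyl sulfoxide. The reactant, `C[S:7][O:9][CH2:3][C:6]#[C:1]CC#N`, is an open chain: S7 bears a methyl group and is singly bonded to O9, O9 is bonded to the methylene carbon C3, C3 is bonded to the alkyne carbon C6, and C6 is triply bonded to C1, which carries a cyanomethyl group. The product, `[CH2:3]=[C:6]=[C:1](CC#N)[S@@:7](C)=[O:9]`, is an allene with the terminal methylene carbon C3, the central carbon C6 and the substituted end C1, which bears the cyanomethyl group and S7. Its sulfur carries the methyl group and is drawn with a defined configuration. C6-C3 rises to a double bond and O9-S7 rises to a double bond. C1-C6, triple in the reactant, is a double bond in the product. The geometries come from B3LYP-D3(BJ)/def2-SVP and stay the same at both levels; the comparison is of electronic energies in the gas phase; reaction energies are differences between the reactant and the product, each at its lowest located minimum. At B3LYP-D3(BJ)/def2-SVP this step's reaction energy is 1.5 kcal/mol; at ωB97M-V/def2-TZVP it is -6.3 kcal/mol, a shift of -7.8 kcal/mol; so the reaction energy changes sign with the level. Among the 89 steps counted for this class, the shift has its median at -7.8 kcal/mol; -9.2 kcal/mol to -6.7 kcal/mol holds eight of ten; this step, one of those counted, lies inside that span. Given a further step of the class, take 7.8 kcal/mol off the value at B3LYP-D3(BJ)/def2-SVP, and the result estimates its reaction energy at ωB97M-V/def2-TZVP, with a margin of 1.4 kcal/mol, that span's farthest reach from its median; the margin is on the shift between the two levels alone, not on how accurate either level is. Worked on this step, 1.5 kcal/mol less 7.8 kcal/mol makes -6.3 kcal/mol: the value at ωB97M-V/def2-TZVP, to the tenth.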